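At the saddle point, how far apart are the two carbons that bond when this radical meets the alkene?

The reaction as drawn is `c1ccc(c(c1)O)/C=N/NC(=O)C1=CN(C=CC1)[CH:8]C(=O)OCC.O=S(=O)(c1ccccc1)[CH:4]=[CH2:6]>>c1cccc(O)c1/C=N/NC(C1=CN(C=CC1)[C@H:8](C(OCC)=O)[CH2:6][CH:4]S(=O)(c1ccccc1)=O)=O`.

In kind, the step is an addition of a carbon radical to an alkene that carries an acceptor group.

In the substrate the radical centre is C8, which holds one hydrogen, the ester group and a ring nitrogen. That nitrogen belongs to a six-membered ring, and the ring carries a carbonyl side chain with a hydroxyphenyl ring on it. The phenyl vinyl sulfone offers two alkene carbons: C4 holds the sulfonyl group with its phenyl ring, and C6 is the methylene end.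

Now compare the two sides of the drawing. One bond forms, C8-C6. C6-C4 turns into a single bond. In the product C4 carries one hydrogen and the sulfonyl group, and it is the new radical centre, while C8 is now a stereocentre.

How long are these two bonds at the saddle point? The computation returns C8-C6 measuring 2.11 Å in the transition state, with C6-C4 measuring 1.37 Å at the saddle point. Beside that stand C6-C4 measuring 1.32 Å at the reactant end of the path and C6-C4 measuring 1.48 Å at the end of the path. The new bond shows a C8-C6 separation of 1.53 Å at the product end of the path.

What does reaching that geometry cost, and does the step give energy back? For the energies, barriers count from the complex of the two partners, in gas-phase free energy (1 atm, 298 K, Grimme's treatment of low modes). The origin of both energies and geometries is OrbMol v2, a neural network potential. The climb comes out as a barrier of 13.5 kcal/mol. The step as a whole carries a reaction energy of -5.1 kcal/mol from start to end of the path. Just one starting arrangement and conformer of the partners was followed. The potential approximates ωB97M-V in def2-TZVPD.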